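`COC(=O)[c:7]1[n:6][n:4][cH:2][n:8][n:9]1.C[Si](C)(C)[C:3]#[CH:5]`

The ester group sits on C7, a ring carbon bonded to N6 and N9, and the other ring carbon, C2, bears a hydrogen between N4 and N8. On the other partner the trimethylsilyl group sits on C3, while C5 carries a hydrogen. The step as drawn reads `COC(=O)[c:7]1[n:6][n:4][cH:2][n:8][n:9]1.C[Si](C)(C)[C:3]#[CH:5]>>COC(=O)[C@@:7]12[N:6]=[N:4][C@@H:2]([N:8]=[N:9]1)[CH:5]=[C:3]2[Si](C)(C)C`. As drawn, from left to right, this step is a Diels-Alder reaction of an azine with an alkyne. Two bonds form, C7-C3 and C2-C5, and they join the alkyne to the ring at C7 and C2. The product is drawn with N6-N4 and N9-N8 as double bonds, and C3-C5 stands there as a double bond as well.

The forecaster reasoned that the four nitrogens and the ester group would leave the ring short of electrons and that the filled pi system of the alkyne would donate into it. The forecaster expected C2-C5 to change before C7-C3. It reasoned that C2 and C5 would be the open pair of carbons, whereas the ester group and the trimethylsilyl group should hinder each other at C7 and C3. It reasoned too that silicon would favour positive character on C3, so that C5 should be the end that donates into the ring, but that premise is mistaken: silicon favours positive character on the carbon beta to it, here C5. The forecaster assumed that the second bond would close with no separate intermediate once the ring carbons pyramidalized, so the path should run in a single stage. The forecaster argued that the alkyne would be a poor donor and that bending a planar ring and a linear alkyne would have its price, so both should weigh on the barrier. The transition state was expected to be central, with both bonds partly formed.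

For what comes next, unless something else is named, barriers are counted from the complex of the two partners and given in electronic energy, in the gas phase, at B3LYP-D3(BJ)/def2-SVP. Here by bond order is meant the Wiberg bond order in the IAO basis. The atoms to look at are C7 and C3, and C2 and C5. The point at 3% of the stretch of the path in which the bonds change has an electronic energy at B3LYP-D3(BJ)/def2-SVP in the gas phase of 12.3 kcal/mol above the complex of the two partners, with 2.74 Å for C7-C3 (bond order 0.05), 2.56 Å for C2-C5 (0.07).

Where does the transition state lie? The transition state lies at 40% of the stretch of the path in which the bonds change. How high does it stand? The calculation gives a barrier that comes to 22.8 kcal/mol above the complex of the two partners, in electronic energy at ωB97M-V/def2-TZVP//B3LYP-D3(BJ)/def2-SVP in the gas phase. The path's own profile has a barrier that comes to 20.1 kcal/mol above the complex of the two partners, in electronic energy at B3LYP-D3(BJ)/def2-SVP in the gas phase. The blind forecast of 22.0 kcal/mol for the barrier in electronic energy above the complex of the two partners at B3LYP-D3(BJ)/def2-SVP in the gas phase was 1.9 kcal/mol too high, which counts as a hit. On the position of this saddle point, the blind forecast that the transition state would be central does not hold: at the transition state the two forming bonds stand, on average, at 30% of their change in bond order; under 40% counts as early and over 60% as late, so it is early; the per cent of the stretch measures something else, the place on the way.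

Which of C2-C5 and C7-C3 changes sooner? The blind forecast that C2-C5 would change before C7-C3 along the path stays open: the calculation does not settle it. The forecast that the path would run in one stage holds: the path has a single stage.

Attention returns to C7-C3 and C2-C5. The point at 99% of the stretch of the path in which the bonds change has an electronic energy at B3LYP-D3(BJ)/def2-SVP in the gas phase of 21.5 kcal/mol below the complex of the two partners, with 1.61 Å for C7-C3 (bond order 0.95), 1.51 Å for C2-C5 (1.00). At 99% of that stretch the path is not yet at its end: the energy there lies 9.0 kcal/mol above the minimum at the product end of the path. The step has a reaction energy of -30.5 kcal/mol between the minima at the two ends of the path, in electronic energy at B3LYP-D3(BJ)/def2-SVP in the gas phase.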